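What sits on the reacting atoms in `[H]/N=[C:5](\[CH:7]=O)[NH:9]C(C)=O`? C5 is the central carbon: it carries an imine nitrogen, the formyl carbon C7 and the nitrogen N9. N9 in turn bears the hydrogen H9 and an acetyl group. C7 has its own hydrogen and a doubly bonded oxygen.

Which bonds have to change? The products are `CC(=O)[N:9]=[C:5]=N` and `O=[CH2:7]`. Between the two pictures C5-C7 breaks, N9-H9 breaks and C7-H9 forms, while N9-C5 rises to a double bond. The reacting atoms N9, C5, C7 and H9 make a ring of four atoms at the transition state.

What would one expect from the structures alone? The forecaster reasoned that a hydrogen handed over inside so small a ring would sit at an angle well off linear. It reasoned that the orbitals making the new bond to C7 would overlap poorly, so the barrier should be high. The forecaster thought the acetyl group on N9 would help only slightly. The forecaster judged that C7 could accept H9 readily and that a closed-shell aldehyde should be a good fragment to expel. For the geometry it expected the carbon-carbon bond to be stretched and largely spent, while the new carbon-hydrogen bond should remain long. The forecaster concluded that C5-C7 would be further along than C7-H9.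

The RGD1 data set gives the saddle point and the energies: electronic energies at B3LYP-D3/TZVP in the gas phase, each side as the set optimised it, each molecule on its own. Ours, on the set's geometries, are the bond orders (Wiberg, IAO basis) and the IAO charges, at B3LYP-D3(BJ)/def2-SVP. The set assigned the saddle point to this reaction with a trained classifier, and it reports no path followed from it at a DFT level.

How long are the changing bonds at the saddle point? The optimised structure has lengths of 1.48 Å for C7-H9 and 1.28 Å for N9-H9 and 2.14 Å for C5-C7 at the transition state. For the new bond to hydrogen, the forecast of 1.48 Å for C7-H9 came out exactly right, which counts as a hit. The forecast of 2.05 Å for C5-C7 came out 0.09 Å too short, which counts as a hit.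

How far has each bond come? In terms of bond order, C5-C7 stands at 69% of its change in bond order, and C7-H9 stands at 36% of its change in bond order. The third bond comes next: N9-H9 stands at 53% of its change in bond order. Comparing the carbon-carbon and carbon-hydrogen bonds: the forecast that C5-C7 would be further along than C7-H9 at the transition state holds: at the transition state, C5-C7 is further along than C7-H9; by the shares of their change, 69% for C5-C7 and 36% for C7-H9. N9-C5 is also part of the ring, and the calculation finds a bond order of 1.44 for N9-C5.

Which side does the saddle point look like? On average the three forming and breaking bonds stand at 53% of their change in bond order, and the saddle point is central.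

How high is the climb? The data set's energies give a barrier of 98.3 kcal/mol above the reactant. As to that height, the blind forecast of 58.0 kcal/mol for the barrier came out 40.3 kcal/mol too low.

How do the two sides compare? The step comes with a 28.8 kcal/mol reaction energy. The way back has a reverse barrier above the separate products that comes to 69.5 kcal/mol.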